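I start with the drawings. The diene is `[CH2:9]=[CH:5]/[CH:8]=[CH:4]/Cl`. Its ends are C4 and C9. C4 carries the chlorine, C9 is a plain methylene end, and C8 and C5 lie between them. The other molecule is `O=C1[CH:1]=[CH:7]C(=O)C(F)=C1`, a six-membered ring with two carbonyl groups. C1 and C7 are joined by a double bond, and each sits next to one carbonyl carbon. The fluorine stands on the other double bond of that ring.

What has to happen? C9-C7 forms and C4-C1 forms. C5-C8 rises to a double bond. C9-C5 drops to a single bond, C8-C4 drops to a single bond, and C7-C1 drops to a single bond. The reacting atoms make a ring of six atoms at the transition state, and its shape is exo. The result is `O=C1C=C(F)C(=O)[C@H]2CC=C[C@H](Cl)[C@@H]12`.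

How high, before any number? The forecaster reasoned that two carbonyl groups beside C1 and C7 make the quinone a strong acceptor, and it reasoned that the remote fluorine adds to this. To the forecaster the chlorine on C4 should pull by induction and give back a little through its lone pair, so the diene was expected to be ordinary to slightly sluggish. The exo route should sit somewhat above the alternative, the forecaster thought. For the reaction energy the forecaster argued that two pi bonds become two sigma bonds, that the quinone should give up part of its conjugation, and that the step should release energy clearly.

Now I need a convention: the level is ωB97M-V/def2-TZVP//B3LYP-D3(BJ)/def2-SVP in the gas phase and the energies are given in electronic energy, unless something else is named; a barrier is counted from the separated molecules. For this saddle point I get a barrier in electronic energy above the separated molecules at ωB97M-V/def2-TZVP//B3LYP-D3(BJ)/def2-SVP in the gas phase that comes to 17.4 kcal/mol. On the height, the blind forecast of 15.0 kcal/mol for the barrier in electronic energy above the separated molecules at ωB97M-V/def2-TZVP//B3LYP-D3(BJ)/def2-SVP in the gas phase was 2.4 kcal/mol too low. The two sides of the reaction are separated by a reaction energy in electronic energy between the separate, relaxed molecules of the two sides at ωB97M-V/def2-TZVP//B3LYP-D3(BJ)/def2-SVP in the gas phase that comes to -45.6 kcal/mol. The blind forecast of -30.0 kcal/mol for the reaction energy in electronic energy between the separate, relaxed molecules of the two sides at ωB97M-V/def2-TZVP//B3LYP-D3(BJ)/def2-SVP in the gas phase was 15.6 kcal/mol too high.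

I change the kind of energy, one step at a time. With zero-point energy I find a barrier in electronic energy with zero-point energy above the separated molecules at ωB97M-V/def2-TZVP//B3LYP-D3(BJ)/def2-SVP in the gas phase that comes to 19.1 kcal/mol. The enthalpy of activation is the enthalpy of the transition state minus that of the starting molecules, thermal terms included. Here the calculation has a barrier in enthalpy above the separated molecules at ωB97M-V/def2-TZVP//B3LYP-D3(BJ)/def2-SVP in the gas phase that comes to 18.3 kcal/mol. Next stands a barrier in free energy (harmonic, 1 atm) above the separated molecules at ωB97M-V/def2-TZVP//B3LYP-D3(BJ)/def2-SVP in the gas phase that comes to 32.7 kcal/mol. Treating the low modes differently leaves a barrier in free energy (low modes after Grimme, 1 atm) above the separated molecules at ωB97M-V/def2-TZVP//B3LYP-D3(BJ)/def2-SVP in the gas phase that comes to 33.4 kcal/mol. The other standard state brings a barrier in free energy (low modes after Grimme, 1 M) above the separated molecules at ωB97M-V/def2-TZVP//B3LYP-D3(BJ)/def2-SVP in the gas phase that comes to 31.5 kcal/mol.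

Now the level, same geometries: with the saddle point and the minima on both sides kept as optimised at B3LYP-D3(BJ)/def2-SVP, the barrier in electronic energy above the separated molecules in the gas phase comes to 10.2 kcal/mol at B3LYP-D3(BJ)/def2-SVP, 13.5 kcal/mol at M06-2X/6-31G(d), 11.3 kcal/mol at PBE0-D3(BJ)/def2-TZVP, 15.2 kcal/mol at ωB97X-D/def2-SVP and 17.4 kcal/mol at ωB97M-V/def2-TZVP. Against the geometry's own level, set against B3LYP-D3(BJ)/def2-SVP, ωB97X-D/def2-SVP//B3LYP-D3(BJ)/def2-SVP raises the barrier, counted from the separated molecules, by 5.0 kcal/mol, both in electronic energy in the gas phase.

Solvent comes at the end. For acetonitrile, going from the gas phase to the SMD (solvation model based on density) continuum model of acetonitrile at B3LYP-D3(BJ)/def2-SVP, in electronic energy, lowers the barrier, counted from the separated molecules, by 1.1 kcal/mol. For toluene, going from the gas phase to the SMD (solvation model based on density) continuum model of toluene at B3LYP-D3(BJ)/def2-SVP, in electronic energy, moves the barrier, counted from the separated molecules, by 0.3 kcal/mol, which counts as about the same.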